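The forecaster could see the two drawn structures, the list of bonds that change, and the kind of calculation asked for; it saw no length, no bond order and no energy. The reactant is `C=[C:5]([CH:9]=O)/[C:4](O)=[C:8](\C)N` and the product is `C=[C:5]=[C:4](O)[C:8](C)(N)[CH:9]=O`. In the reactant the formyl carbon C9 is attached to C5, which also carries a terminal methylene group and is joined to C4. C4 bears the hydroxyl group and is drawn with a double bond to C8, the carbon that holds the methyl and the amino group. In the product C9 stands on C8, which now has four single bonds, and C5 is the middle carbon of an allene. The bond C5-C9 breaks and the bond C8-C9 forms. C4-C5 rises to a double bond, and C4-C8 drops to a single bond. The reacting atoms C5, C4, C8 and C9 make up a ring of four atoms at the transition state.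

From these structures the forecaster pictured the formyl carbon bridging the two ends of the three-carbon unit, bonded in part to both. The forecaster reasoned that such a shift of an acyl group across an allylic frame should be costly, since a suprafacial migration with four electrons would be disfavoured as a single event. It thought that the carbonyl group of the migrating carbon could ease the passage in part. The forecaster argued that the amino group on C8 and the hydroxyl group on C4 would support the electron deficiency arising while C9 is between its two partners. The forecaster also expected the making of an allene and the loss of conjugation with the formyl group to add to the cost. On the geometry, the forecaster reasoned that the two termini should look alike to the migrating carbon, so that the transition state would be roughly symmetric and central on the path. It expected both changing bonds to be strongly stretched, and it expected the forming bond to be the longer of the two.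

The calculation starts with the geometry. The bond to be given up begins as C5-C9 at 1.50 Å at the reactant end of the path, and the bond to be made ends as C8-C9 at 1.53 Å at the product end of the path. At the saddle point the calculation gives C8-C9 at 1.78 Å and C5-C9 at 1.78 Å at the transition state. Lengths alone leave open how much bonding is present, and here by bond order is meant the Wiberg bond order in the IAO basis, by charge the IAO charge, at B3LYP-D3(BJ)/def2-SVP. The migrating carbon keeps a bond order of 0.62 for C5-C9 at the transition state and has acquired a bond order of 0.64 for C8-C9. The frame beneath it shows a bond order of 1.20 for C4-C5 and a bond order of 1.06 for C4-C8. In terms of progress, C8-C9 has covered 68% of the way to its product bond order, whereas C5-C9 has covered 40% of the way to its product bond order. As a summary of the two, on average the two forming and breaking bonds stand at 54% of their change in bond order, and the calculation assigns a synchronicity of 0.74 at the transition state. Along the path the bonds change in one stage. The charges answer the question of polarisation: C9 carries a charge of 0.25 e on C9 at the reactant end of the path and a charge of 0.20 e on C9 at the transition state, and C8 carries a charge of 0.00 e on C8 at the reactant end of the path and a charge of 0.02 e on C8 at the transition state.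

The energies come next, and barriers are counted from the minimum at the reactant end of the path; unless something else is named they are given in electronic energy, in the gas phase, at ωB97M-V/def2-TZVP//B3LYP-D3(BJ)/def2-SVP. For the passage through the four-membered arrangement the calculation gives a barrier of 60.8 kcal/mol in electronic energy above the minimum at the reactant end of the path at ωB97M-V/def2-TZVP//B3LYP-D3(BJ)/def2-SVP in the gas phase. For the step as a whole it gives a reaction energy of 17.1 kcal/mol in electronic energy between the minima at the two ends of the path at ωB97M-V/def2-TZVP//B3LYP-D3(BJ)/def2-SVP in the gas phase.

The verdicts can now be taken item by item. On the height of the barrier, the blind forecast of 38.0 kcal/mol for the barrier in electronic energy above the minimum at the reactant end of the path at ωB97M-V/def2-TZVP//B3LYP-D3(BJ)/def2-SVP in the gas phase came out 22.8 kcal/mol too low. On the forming bond, the blind forecast of 2.15 Å for C8-C9 at the transition state came out 0.37 Å too long. On the breaking bond, the forecast of 2.10 Å for C5-C9 came out 0.32 Å too long. On the place of the saddle point along the path, the blind forecast that the transition state would be central holds: this is a central transition state.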